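Which bonds have to be made and broken between the labelled atoms is read from the reaction as drawn: `C[CH:8]=[C:9]=O.FC(F)(F)[CH:5]=[O:4]>>C[C@@H:8]1[C:9](=O)[O:4][C@H:5]1C(F)(F)F`. The step drawn here, read from left to right, is a [2+2] cycloaddition of a ketene with a carbonyl compound to a beta-lactone. Two bonds have to be made, C8-C5 and C9-O4, and no bond breaks outright: C8-C9 and C5-O4, each drawn double, drop to single bonds. The ketene is `C[CH:8]=[C:9]=O`, methylketene, a row of three atoms, C8, C9 and an unlabelled oxygen, held by two adjacent double bonds. C8 is its substituted end and bears a methyl group and one hydrogen. C9 bears neither hydrogen nor substituent; its two double bonds go to C8 and to the oxygen. The carbonyl compound is `FC(F)(F)[CH:5]=[O:4]`, trifluoroacetaldehyde. Its carbonyl carbon C5 bears one hydrogen and a trifluoromethyl group, and its carbonyl oxygen O4 has the double bond to C5 as its one link to the rest of the molecule. The bond C8-C5 joins the substituted end of the ketene to the aldehyde carbon, and the bond C9-O4 joins the central ketene carbon to the aldehyde oxygen. The unlabelled oxygen stays double-bonded to C9 and is part of neither new bond. The product `C[C@@H:8]1[C:9](=O)[O:4][C@H:5]1C(F)(F)F` holds a new four-membered ring of C8, C9, O4 and C5. In it C9 is the lactone carbonyl carbon, C8 keeps its methyl group and hydrogen, C5 keeps its trifluoromethyl group and hydrogen, and C8 and C5 are stereocentres, each drawn with a defined configuration. On geometries from B3LYP-D3(BJ)/def2-SVP throughout: electronic energies in the gas phase, with barriers from the separated molecules. At B3LYP-D3(BJ)/def2-SVP this step's barrier is 15.5 kcal/mol, at B3LYP-D3(BJ)/def2-TZVP 18.1 kcal/mol: a move by +2.6 kcal/mol. Over 357 steps of the class, computed alike, that change has a median of +3.0 kcal/mol; its middle eight tenths run from +2.2 kcal/mol to +4.1 kcal/mol: this step lies inside that span. Add the class's median to a barrier at B3LYP-D3(BJ)/def2-SVP: in eight of ten or more of these steps the sum lay within 1.1 kcal/mol of the barrier at B3LYP-D3(BJ)/def2-TZVP; on a next step of the class allow for as much. For this step the sum is 18.5 kcal/mol and the barrier at B3LYP-D3(BJ)/def2-TZVP 18.1 kcal/mol: 0.4 kcal/mol apart, within the allowance.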